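`CC(=O)[N-:4]/[N+:7](C)=[N:2]/C.C/[CH:3]=[CH:5]/C`

Two bonds have to be made here, N2-C3 and N4-C5, and the drawing has none that breaks outright: `CC(=O)[N-:4]/[N+:7](C)=[N:2]/C.C/[CH:3]=[CH:5]/C>>CC(=O)[N:4]1[N:7](C)[N:2](C)[C@H:3](C)[C@H:5]1C`. The step drawn here, read from left to right, is a 1,3-dipolar cycloaddition of an azimine to an alkene. The azimine is a chain of three nitrogens, N4, N7 and N2. N4 stands at one end of the chain and carries an acetyl group and the formal negative charge. N7, in the middle, carries a methyl group and the formal positive charge, and a double bond joins it to N2. N2, at the other end, carries a methyl group of its own. The alkene is the trans form: a double bond joins C3 and C5, each of these carbons carries one hydrogen and one methyl group, and the two methyl groups stand on opposite sides of the double bond. The two new bonds close a five-membered ring of N4, N7, N2, C3 and C5. N2-N7 drops to a single bond, and C3-C5 drops to a single bond. In the product all three nitrogens are neutral, each with three single bonds, and C3 and C5 are both stereocentres. Every barrier is taken from the separated molecules; every structure stays as optimised in the gas phase; a solvent model changes the energy alone; every barrier here is an electronic energy at B3LYP-D3(BJ)/def2-SVP. This step's barrier stands at 7.9 kcal/mol in the gas phase and at 11.6 kcal/mol in a conductor-like polarizable continuum model of acetonitrile: the change of medium shifts the barrier by +3.7 kcal/mol. Among the steps counted for the class, 203 in all, this change of medium moves the barrier by +4.1 kcal/mol in the median; +1.7 kcal/mol to +6.3 kcal/mol covers eight of ten steps; this step, itself counted, lies within that span. Should a further step of the class come up, its barrier in the gas phase plus 4.1 kcal/mol stands for the one in the conductor-like model of acetonitrile, in most cases within 2.4 kcal/mol, the farthest that the span runs from its median; the margin is as wide as the shift scatters in the class and says nothing of a model's accuracy; with 2.4 kcal/mol of margin on 4.1 kcal/mol, eight cases of ten share the sign of the shift, while its size runs from +1.7 kcal/mol to +6.3 kcal/mol. Worked through for this step, 7.9 kcal/mol plus 4.1 kcal/mol equals 12.0 kcal/mol; the calculation in the conductor-like model of acetonitrile gives 11.6 kcal/mol; the two lie 0.4 kcal/mol apart, inside the margin; without the 4.1 kcal/mol of the rule the gap is 3.7 kcal/mol.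

How often such an estimate holds was counted on some computed cases of the class; for further cases it may hold less often.

B3LYP-D3(BJ)/def2-SVP puts this step's gas-phase barrier too low: on the same geometries ωB97M-V/def2-TZVP gives 15.4 kcal/mol.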